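Two bonds have to be made in `FC(F)[C:7]#[N+:8][S-:3].CC(=O)O[CH:1]=[C:4](C)C>>CC(=O)O[C@H:1]1[C:7](C(F)F)=[N:8][S:3][C:4]1(C)C`: C7-C1 and S3-C4. No bond has to be broken outright. C7-N8 drops to a double bond, and C1-C4 drops to a single bond.

Which atoms of the sulfur-bearing molecule take part? In `FC(F)[C:7]#[N+:8][S-:3]` the chain runs C7, N8, S3. C7 carries the difluoromethyl group and is triply bonded to N8, N8 bears a formal positive charge, and S3, at the end of the chain, bears a formal negative charge. C7 and S3 are the two ends of the chain, and each of them receives a new bond.

What does the other molecule offer? In `CC(=O)O[CH:1]=[C:4](C)C` an acetate group is bound through its oxygen to C1. C1 also carries one hydrogen, C4 carries two methyl groups, and a double bond joins C1 to C4.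

Which end meets which? In the drawn product C7 is joined to C1, the carbon with the acetate oxygen, and S3 is joined to C4, the carbon with the two methyl groups.

What stands at the end of the step? In `CC(=O)O[C@H:1]1[C:7](C(F)F)=[N:8][S:3][C:4]1(C)C` the atoms C1, C7, N8, S3 and C4 make a five-membered ring, and N8 and S3 bear no formal charge. N8 is doubly bonded to C7 and singly bonded to S3. C1 holds the acetate oxygen and a hydrogen and is drawn as a stereocentre, and C4 holds both methyl groups. The difluoromethyl group and the acetate group come through the step unchanged.

How high is the step?

Energies are electronic, at B3LYP-D3(BJ)/def2-SVP; the barrier is counted from the complex of the two partners; each number in a solvent rests on single points at the gas-phase geometries and is set against the gas phase; 0.5 kcal/mol or less counts as about the same. In the calculation the step has a barrier of 14.8 kcal/mol in the gas phase.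

With the conductor-like model, acetonitrile lowers the barrier by 0.2 kcal/mol; toluene lowers it by 0.1 kcal/mol: both count as about the same as in the gas phase. With SMD, acetonitrile leaves the barrier unchanged to the tenth of a kcal/mol; toluene raises it by 0.3 kcal/mol: both count as about the same as in the gas phase. Which of the two continuum models is used, the conductor-like one or SMD, moves the barrier by no more than 0.5 kcal/mol for either solvent.

Charges are IAO charges. The labelled atoms are C1 and C4 of the carbon-carbon double bond and C7, N8 and S3 of the chain, and at them C7-C1 and S3-C4 form, C7-N8 drops to a double bond and C1-C4 drops to a single bond. Signs aside, the labelled atoms bear about as much charge at the transition state as at the reactant end of the path. Take 100 steps computed alike whose labelled atoms bear about as much charge, signs aside, at the transition state: acetonitrile in the conductor-like model lowers the barrier in 48 of them, leaves it about the same in 35 and raises it in 17; this step is among the 35 with about the same barrier; in SMD acetonitrile leaves this step's barrier about the same.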